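`C[C:1](C)(N)[C:6]#[N:9]`

Student: For the step drawn here, how far is its barrier corrected, and what margin do I keep on a further step of its kind?

Tutor: Two methyl groups, an amino group and a cyano group sit on C1, as drawn in `C[C:1](C)(N)[C:6]#[N:9]>>C[C:1](C)(N)[N+:9]#[C-:6]`. Sorted by what happens to the bonds, this step stands with steps that start from one molecule, from two public data sets, recomputed at one level, in which likewise a carbon-nitrogen bond forms and a carbon-carbon bond breaks. Of a structure only the changing bonds, and which of them have an atom in common, decide on membership; 10 non-hydrogen atoms is the largest member's size. Now let us read the drawing patiently. The reactant is a neutral aminonitrile. C1 is a saturated carbon with four neighbours, and none of them is a hydrogen. The cyano group is attached through its carbon, C6, whose neighbours are C1 and N9. N9 is the terminal atom of that group, triply bonded to C6 and to nothing else. The amino group on C1 carries two hydrogens, and each methyl group carries three. In this step the C1-C6 bond breaks and the C1-N9 bond forms. These two bonds have C1 in common, and their other ends, C6 and N9, are bonded to each other. The product is an isocyanide, an isomer of the reactant. Its new bond joins C1 to N9, which now bears a formal positive charge, while C6 is now the terminal atom and bears a formal negative charge. Both barriers count from the minimum at the reactant end of the path, at B3LYP-D3(BJ)/def2-SVP, with geometries and harmonic frequencies of that level, as an ideal gas at 298.15 K and 1 atm; in this class one molecule passes through the saddle point. Three terms lead from the electronic barrier to the free energy of activation: zero-point energy, thermal enthalpy, and minus the temperature times the entropy, each as a change. -2.5 kcal/mol: that is the correction of this step, whose barrier is 46.8 kcal/mol in electronic energy and 44.3 kcal/mol in free energy. One molecule keeps its translation and nearly all its rotation: the entropy term alone comes to -1.1 kcal/mol. Counted over 250 of the class's steps, the correction has a median of -2.0 kcal/mol; the middle four fifths reach from -3.3 kcal/mol to -1.3 kcal/mol; the step told here lies inside that range. An estimate for a further step of the class: its electronic barrier with 2.0 kcal/mol taken off, give or take 1.3 kcal/mol; at least four counted steps in five bear that out. On this step the rule predicts 44.8 kcal/mol, the calculation finds 44.3 kcal/mol, 0.5 kcal/mol away, inside the margin.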